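Compound P, `[c:8]1(cc[n:5](-[c:12]2[cH:6]cc(c[cH:7]2)-n2cncc2)[c:2]1-[c:1]1[c:3]([CH3:4])cc(C(=O)N)c[cH:11]1)C[CH2:10]C(O)=O`, joins a benzene ring at C1 to a pyrrole ring at C2, and a second benzene ring, bearing an imidazole ring, sits on the pyrrole nitrogen N5. Compound Q, `C1CN(CCN1c1c(cccc1)OC)[CH2:13][c:15]1[n:20](-[c:17]2[cH:19]ccc(C)[c:16]2C)[cH:18]cc1`, joins a pyrrole ring through its nitrogen N20 to a benzene ring at C17. Each shows a rotation about the bond linking two aromatic rings, through the flat form. Each axis links a pyrrole ring to a benzene ring, but the pyrrole end of the axis is a ring carbon in compound P and the ring nitrogen in compound Q. Both geometries and energies were computed with OrbMol v2, a neural network potential. Next to the axis of compound P, C11 bears a hydrogen, C3 bears a methyl group, N5 bears an aryl ring and C8 bears a methylene carbon; around N20-C17 of compound Q, C15 bears a methylene carbon, C18 bears a hydrogen, C16 bears a methyl group and C19 bears a hydrogen. Alike at both axes is a methyl group on one flank of the benzene ring; the difference lies on the pyrrole side, where both flanks carry a group in compound P and one flank does in compound Q. In the flat form of compound P C3 lines up with N5, and C11 with C8, and in the flat form of compound Q C15 lines up with C19, and C18 with C16. The angle between the two ring planes of compound P moves from about 65° through 20° at the saddle to about 65°. Where C3 of compound P passes N5, H4···C6 closes to 2.48 Å at the saddle point, and on the edge where C11 of compound P faces C8, the closest contact at the saddle point is H11···H10 at 2.02 Å. At the saddle point C1-C2 of compound P comes to 1.50 Å; it is 1.48 Å in the form it leaves and 1.48 Å in the form it reaches. The group joined through N5-C12 of compound P turns as well. The scale is gas-phase electronic energy, from the starting form. The computed path demands a climb of 24.7 kcal/mol to the saddle point for compound P. One starting conformer of each molecule was followed. The end minus the start of compound P is 0.6 kcal/mol, too little to call one the lower. The potential approximates ωB97M-V in def2-TZVPD. The angle between the two ring planes of compound Q reads 3° at the saddle, against about 85° in the form it leaves and about 85° in the form it reaches, and where C15 of compound Q passes C19, H13···H19 closes to 1.97 Å at the saddle point. Each molecule has one computed saddle point here, and more may exist. Passage over the top takes a climb of 17.6 kcal/mol to the saddle point for compound Q, and the second minimum of compound Q sits 1.1 kcal/mol above the first. The barrier of compound P is 7.1 kcal/mol higher than that of compound Q. Away from the axis, compound P carries a carboxamide, an imidazole ring and a carboxylic acid chain, whereas compound Q carries a piperazine ring and a methoxy-substituted benzene ring. These are different molecules, so a gap in barrier need not come from the axis alone.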